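Bonds to make and break in `CC[CH2:8][NH:6][C:3](N)=O>>[H]/[N:6]=[CH:8]\CC.N[CH:3]=O`: C3-H8 forms, C8-H8 breaks, N6-C3 breaks, and C8-N6 rises to a double bond. Steps of two public data sets, computed anew, with the same pattern of forming, breaking and order-changing bonds between the same elements make up its class.

The reactant is propylurea, one molecule; the products are two, the parent imine of propanal and formamide. All three are neutral as drawn. Reading along the propyl chain: a terminal methyl carbon, a methylene carbon, then C8, the carbon bonded to nitrogen. C8 carries the ethyl part of that chain, H8, a second hydrogen and N6. N6 carries its own hydrogen, C8 and C3. C3 is the carbonyl carbon of the urea: a double bond to oxygen, a single bond to N6, and a single bond to an amino group that takes no part in the bond changes. Note for later: H8 starts on C8 and ends on C3, and in the reactant both of those carbons are bonded to N6. At the saddle point the reacting atoms form a ring of four atoms: C3, H8, C8 and N6. The carbonyl oxygen, the amino group, the ethyl group and the second hydrogen on C8 stand outside that ring, and their bonds stay as drawn.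

New in the products: C3 bears the former H8 where N6 stood, which makes it the formyl carbon of formamide, with its oxygen and amino group still in place. N6 keeps its hydrogen and has a double bond to C8, and C8 bears the ethyl group and one hydrogen.

On geometries from B3LYP-D3(BJ)/def2-SVP throughout: electronic energies in the gas phase, with barriers from the minimum at the reactant end of the path. From B3LYP/def2-SVP to B3LYP-D3(BJ)/def2-SVP this step's barrier goes from 96.2 kcal/mol to 95.6 kcal/mol: by -0.6 kcal/mol. Over 86 steps of the class, computed alike, that change has a median of -0.3 kcal/mol; its middle eight tenths run from -0.7 kcal/mol to +0.2 kcal/mol: this step lies inside that span. The class's median move, -0.3 kcal/mol, is small: what counts on a next step of this class computed alike is the allowance: the barrier at B3LYP/def2-SVP with the median added came within 0.5 kcal/mol of the barrier at B3LYP-D3(BJ)/def2-SVP in eight of ten or more of these steps. For this step too the sum came within the allowance: 95.9 kcal/mol, 0.3 kcal/mol from its barrier at B3LYP-D3(BJ)/def2-SVP; taken as it is, the barrier at B3LYP/def2-SVP misses that at B3LYP-D3(BJ)/def2-SVP by 0.6 kcal/mol; this step is itself among the 86 steps counted.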